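`CC(C)(C)O[C:6]1=[CH:5][C:2](=O)[C@@H:8]1C#N`

Notes to self, reading the drawing: a tert-butoxy group sits on C6 through its oxygen, a cyano group sits on C8, and the carbonyl oxygen sits on C2. C5 and C8 each carry one hydrogen, and C8 is the one stereocentre in the molecule. The reactant is `CC(C)(C)O[C:6]1=[CH:5][C:2](=O)[C@@H:8]1C#N`. Its ring has four carbons, and a ketone and a carbon-carbon double bond share that small ring. Walking round it: C2 is the carbonyl carbon, joined to C5 on one side and to C8 on the other; C5 is double-bonded to C6; C6 closes the ring onto C8. So C8, with its cyano group, stands between the carbonyl carbon and the alkene carbon that holds the tert-butoxy oxygen.

Now the reaction. The ring opens as C2-C8 breaks. In the same step C2-C5 rises to a double bond, C6-C8 rises to a double bond, and C5-C6 drops to a single bond. No hydrogen moves and no group leaves. The product is `CC(C)(C)O/[C:6]([CH:5]=[C:2]=O)=[CH:8]/C#N`, an open chain with no ring left. C2 is now a ketene carbon, double-bonded to the oxygen and to C5. C5 keeps its hydrogen and links the ketene unit to C6. The tert-butoxy group stays on C6, and the cyano group and the hydrogen stay on C8, which is now an alkene carbon at the end of the chain. The stereocentre is gone; the drawn product has a stereogenic double bond in its place, with the tert-butoxy oxygen and the cyano group on opposite sides of it.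

This reaction's class has a card, which rests on 35 reactions of our own computing; each is, as drawn, an electrocyclic ring opening of a cyclobutenone to a vinylketene, and has a path that joins its two ends; all of them are computed here along the path that forms the new stereogenic double bond in the (E) form, have a group bound through O, N, S or Se as their varied group, and have 12 to 16 non-hydrogen atoms in all. At ωB97M-V/def2-TZVP//B3LYP-D3(BJ)/def2-SVP in the gas phase, all energies are electronic; a barrier counts from the minimum at the reactant end of the path. On the card the middle eight tenths of the barriers run from 22.3 kcal/mol to 35.6 kcal/mol, around a median of 28.8 kcal/mol. As an estimate for a member left out, the median of the others has a mean absolute error of 4.4 kcal/mol; for 31% of the members it lies within two kcal/mol. The card's estimate for this reaction, made without it, comes to 29.0 kcal/mol. Calculated, the barrier is 22.8 kcal/mol. That lies inside the span of the card's middle eight tenths. At 6.2 kcal/mol too high, the estimate's miss is larger than the card's mean error of 4.4 kcal/mol. At the saddle point, C2-C8 measures 2.11 Å to 2.20 Å in eight of ten of the card's reactions, 2.15 Å by the card's estimate and 2.20 Å in the calculation. By how far its bonds have changed, this is a late transition state.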